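On the left of `O=[C:8]=[CH2:7].CC(C(C)C)=[C:6]=[O:3]>>C/C(C(C)C)=[C:6]1\[CH2:7][C:8](=O)[O:3]1` stand two ketenes. In the parent ketene, two hydrogens sit on C7 and an oxygen atom sits on C8. In the substituted ketene, O3 sits on C6, and the carbon next to C6 bears a methyl group and an isopropyl group.

As drawn, from left to right, this step is a [2+2] cycloaddition of two ketenes to a 4-alkylidene beta-lactone (the diketene type).

What does each molecule offer to the other? Each ketene is a chain of three heavy atoms joined by two double bonds. The parent ketene has the chain C7, C8 and its oxygen. The substituted ketene has the chain of the alkyl-bearing carbon, C6 and O3. Neither C6, C8 nor O3 carries a hydrogen.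

Which bonds are new? C7-C6 forms, joining the methylene end of the parent ketene to the carbonyl carbon of the substituted ketene. C8-O3 forms, joining the carbonyl carbon of the parent ketene to the oxygen of the substituted ketene. Two bonds form, one from each end of the pair.

Which existing bonds change? C7-C8 drops to a single bond, and C6-O3 drops to a single bond. Each ketene keeps its other double bond: the parent ketene the one from C8 to its oxygen, the substituted ketene the one from C6 to the carbon with the methyl and isopropyl groups.

What is new in the product? It holds a four-membered ring of C6, C7, C8 and O3. C7 is a ring methylene, C8 a ring carbonyl carbon, O3 the ring oxygen, and C6 the ring carbon that bears the exocyclic alkylidene double bond.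

In this class two molecules meet at the saddle point; level, geometries and harmonic frequencies: B3LYP-D3(BJ)/def2-SVP; ideal gases, 298.15 K, 1 atm each; barriers count from the separated molecules.

A Gibbs free energy of activation adds to the electronic barrier the changes in zero-point energy, thermal enthalpy and, times minus the temperature, entropy.

A correction of +13.5 kcal/mol leads from 21.4 kcal/mol in electronic energy to 34.9 kcal/mol in free energy.

By itself the entropy term is +12.6 kcal/mol: two molecules that moved freely are one unit at the saddle point, and that motion is now vibration.

In the 272 reactions counted for this class the median correction is +14.0 kcal/mol, four in five from +13.1 kcal/mol to +14.9 kcal/mol; here it lies inside that range.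

What to try on a further reaction of the class: add 14.0 kcal/mol, allow a margin of 0.9 kcal/mol; at least four cases in five stayed inside that.

Here: 35.4 kcal/mol by the sum, 34.9 kcal/mol by the calculation: 0.5 kcal/mol apart, inside the margin.

How often such an estimate holds was counted on some computed cases of the class; for further cases it may hold less often.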